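`C[N-:9][N+:8]#[C:7]C(F)(F)F.N#CC[N:6]=[CH2:5]`

How high is the barrier of this step, and how far does that number differ from one level of theory to another?

Let us start at the saddle point, where the reacting atoms N9, N8, C7, N6 and C5 form a ring of five atoms, and look at the step that brings them there: `C[N-:9][N+:8]#[C:7]C(F)(F)F.N#CC[N:6]=[CH2:5]>>C[N:9]1[N:8]=[C:7](C(F)(F)F)[N:6](CC#N)[CH2:5]1`.

Read the left side atom by atom. In `C[N-:9][N+:8]#[C:7]C(F)(F)F`, N9 carries a methyl group and the negative charge, N8 carries the positive charge, and C7 carries the trifluoromethyl group. In `[CH2:5]=[N:6]CC#N`, N6 carries a methylene group that bears the cyano group, and C5 is the methylene end of the double bond to N6.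

Now read the right side against it. The new bond C7-N6 forms, and the new bond N9-C5 forms, and with these two bonds a ring closes. N6-C5 drops to a single bond. C7-N8 is drawn triple on the left and double on the right. Both formal charges are gone in the product.

The step drawn here, read from left to right, is a 1,3-dipolar cycloaddition of a nitrile imine to an imine.

The saddle point and the minima on both sides were optimised at B3LYP-D3(BJ)/def2-SVP in gas phase. Every other level in this answer is a single point on those geometries. Three questions stand open. How high is the saddle point above the separated molecules? How high is it above the complex of the two partners? And what do the other levels give for the barrier and for the reaction energy?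

Unless something else is named, an energy here is an electronic energy at B3LYP-D3(BJ)/def2-SVP in the gas phase, and a barrier is counted from the separated molecules.

Take the separated molecules as the starting point: the calculation gives a barrier in electronic energy above the separated molecules at B3LYP-D3(BJ)/def2-SVP in the gas phase that comes to 1.8 kcal/mol. The step as a whole comes with a reaction energy of -64.4 kcal/mol in electronic energy between the separate, relaxed molecules of the two sides at B3LYP-D3(BJ)/def2-SVP in the gas phase.

Now start from the complex instead. Here the step has a barrier in electronic energy above the complex of the two partners at B3LYP-D3(BJ)/def2-SVP in the gas phase that comes to 11.3 kcal/mol. Counted from the complex of the two partners the barrier in electronic energy at B3LYP-D3(BJ)/def2-SVP in the gas phase is 9.5 kcal/mol higher than counted from the separated molecules. One caution: in a basis of this size each partner borrows the other's basis functions once the two are close, which lowers the complex and the transition state by a few kcal/mol against the separated molecules (basis-set superposition).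

The next level in line is B3LYP/def2-SVP. A single point there yields a barrier in electronic energy above the separated molecules at B3LYP/def2-SVP//B3LYP-D3(BJ)/def2-SVP in the gas phase that comes to 9.4 kcal/mol. For the step as a whole there is a reaction energy of -57.3 kcal/mol in electronic energy between the separate, relaxed molecules of the two sides at B3LYP/def2-SVP//B3LYP-D3(BJ)/def2-SVP in the gas phase. Set against B3LYP-D3(BJ)/def2-SVP, B3LYP/def2-SVP//B3LYP-D3(BJ)/def2-SVP raises the barrier, counted from the separated molecules, by 7.6 kcal/mol, both in electronic energy in the gas phase.

The remaining level is ωB97X-D/def2-SVP. Its single point comes out as a barrier in electronic energy above the separated molecules at ωB97X-D/def2-SVP//B3LYP-D3(BJ)/def2-SVP in the gas phase that comes to 4.8 kcal/mol. Beside that barrier stands a reaction energy of -73.3 kcal/mol in electronic energy between the separate, relaxed molecules of the two sides at ωB97X-D/def2-SVP//B3LYP-D3(BJ)/def2-SVP in the gas phase. Set against B3LYP-D3(BJ)/def2-SVP, ωB97X-D/def2-SVP//B3LYP-D3(BJ)/def2-SVP raises the barrier, counted from the separated molecules, by 3.0 kcal/mol, both in electronic energy in the gas phase. Outside that comparison, ωB97M-V/def2-TZVP, which benchmarks usually find more accurate, gives this step a reaction energy of -66.1 kcal/mol on the same geometries.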